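`[Rh+2:5]<-1<-2<-3<-4(<-[c]5(C)[c-]1(C)[c]2([c]3(C)[c]54C)C)(<-[n:4]1c(cccc1-c1[cH:7]c(C)c(cc1)C)C([NH:6]c1n[nH]nn1)=O)[O:3]C(C(C)(C)C)=[O:1]>>[Rh+2:5]<-1<-2<-3<-45(<-[n:4]6c(cccc6C(=O)[NH:6]c6n[nH]nn6)-c6[c:7]5c(c(cc6)C)C)(<-[O:3]=C([OH:1])C(C)(C)C)<-[c]5(C)[c]1([c]2([c-]4(C)[c]53C)C)C` Start at the tetrazole ring, whose carbon carries the amide nitrogen with H6. The amide carbonyl sits on the pyridine ring beside N4, and N4 sits on Rh5. The other flank of N4 carries the aryl ring, where C7 holds H7 beside a methyl-bearing carbon. The ligands on Rh5 at the start include pentamethylcyclopentadienyl and pivalate, the pivalate reaching Rh5 through O3 and leaving O1 free. At the start C7 is within reach of Rh5, a contact that is not drawn. As drawn, Rh5-C7 and H7-O1 form, and C7-H7 breaks. What happens here is a carbon-hydrogen cleavage at rhodium in which a bound carboxylate takes the hydrogen. The whole bears one positive charge overall, and no counterion was included. A neural network potential named OrbMol v2 supplied both energies and geometries.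

The forecast saw the drawing, the type of step and a note on the start, and no number. The forecaster took the start for a preorganised side-on complex, with much of the cost of bringing the arene to the metal already paid, and judged the barrier modest, mainly the price of turning the aryl ring toward the plane of the pyridine while O1 swung toward H7. The basic pivalate and the cationic metal, which acidified the held hydrogen, seemed to ease the transfer, whereas the methyl beside C7 and the amide crowding the pyridine side pushed the cost up a little. In the product, a strong metal-aryl bond and the acid kept on through its carbonyl oxygen were weighed against the lost basic carboxylate and the strain of the flanking methyl, and these were taken as roughly cancelling, leaving the step slightly downhill. The saddle was pictured as fairly central for the proton shift, with the metal-carbon bond almost formed.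

OrbMol v2 aims to copy ωB97M-V/def2-TZVPD; a small network taught at this level on like steps corrected its electronic energies. The barrier counts from the form with a free carboxylate arm, not from the chelate. Barriers start from the first minimum, as gas-phase electronic energy. The profile has a climb of 10.1 kcal/mol to the saddle point and a return barrier of 14.0 kcal/mol. A single starting conformer lies behind the barrier. The guess for the barrier, 12.0 kcal/mol, turned out 1.9 kcal/mol too high. The electronic energies contain no zero-point energy, and a hydrogen moves in this step. Counted from the start, the final form is 3.9 kcal/mol lower, and the forecast of -1.0 kcal/mol for end minus start was 2.9 kcal/mol too high.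

In the starting form Rh5-C7 is 2.66 Å, at the top of the barrier 2.19 Å, in the final form 2.04 Å, and the guess of 2.21 Å for Rh5-C7 at the transition state lay 0.02 Å too long. C7-H7 runs from 1.09 Å in the starting form to 1.33 Å at the top of the barrier, and the forecast of 1.33 Å for C7-H7 at the saddle met the computed value. H7-O1 is 1.29 Å at the top of the barrier and 0.98 Å in the final form, and the angle C7-H7-O1 measures 168° at the top of the barrier. Rh5-N4 reads 2.16 Å at the top of the barrier, against 2.22 Å in the starting form and 2.16 Å in the final form, and in the starting form Rh5-O3 is 2.08 Å, at the top of the barrier 2.13 Å, in the final form 2.19 Å. The angle N4-Rh5-C7 runs from 78° at the top of the barrier to 79° in the final form, and the angle O3-Rh5-C7 measures 96° at the top of the barrier. At the amide, H6···O3 is 2.6 Å in the starting form, 1.8 Å at the top of the barrier and 2.1 Å in the final form, and the contact H6···O1 passes from 1.7 Å through 3.5 Å at the top of the barrier to 3.3 Å.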